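`C/[C:7](O)=[CH:1]/[C:5](O)=[C:6](N)N`

The question is which bonds have to be made and changed between C1, C5, C6 and C7 in `C/[C:7](O)=[CH:1]/[C:5](O)=[C:6](N)N>>C[C:7]1(O)[C:6](N)(N)[C:5](O)=[CH:1]1`, and what the barrier of this step comes to.

A class here gathers steps in which the same bonds change; in this step a carbon-carbon bond forms, a carbon-carbon single bond becomes a double bond and two carbon-carbon double bonds become single bonds; its fellow members are steps that start from one molecule, from a public data set, recomputed here. For the class it counts which bonds change and which of them share an atom, nothing else in the molecule; no member has more than 10 non-hydrogen atoms.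

The one bond to make is C6-C7, and none breaks outright. C5-C6 drops to a single bond, C7-C1 drops to a single bond, and C5-C1 rises to a double bond. The reactant is an open-chain conjugated diene whose four-carbon backbone runs C7, C1, C5, C6, with double bonds at C7-C1 and C5-C6 and a single bond at C5-C1 between them. C7 carries a methyl group and a hydroxy group, C1 a single hydrogen, C5 a hydroxy group and C6 two amino groups. The two ends of that backbone, C7 and C6, are the atoms that bond to each other. At the saddle point the reacting atoms form a ring of four atoms. The product is a cyclobutene, a four-membered carbon ring closed by the new C6-C7 bond: C7 now holds its methyl and hydroxy groups beside two ring bonds, C6 its two amino groups beside two ring bonds, and the ring double bond lies between C5, with its hydroxy group, and C1, with its hydrogen.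

Counted from the minimum at the reactant end of the path: electronic energies, gas phase, geometries from B3LYP-D3(BJ)/def2-SVP throughout. This step's barrier is 49.4 kcal/mol at B3LYP-D3(BJ)/def2-SVP and 48.8 kcal/mol at ωB97M-V/def2-TZVP: it moves by -0.6 kcal/mol. Over 388 steps of the class, computed alike, that change has a median of +1.2 kcal/mol; its middle eight tenths run from -0.1 kcal/mol to +2.5 kcal/mol: this step lies under the lower end of that span. The class moves by +1.2 kcal/mol in the median, by less than its allowance; on a single step the median may help or not; what carries over to a next step computed alike is the barrier at B3LYP-D3(BJ)/def2-SVP plus the class's median, with an allowance of 1.3 kcal/mol, as an estimate of the barrier at ωB97M-V/def2-TZVP: of the steps counted, eight of ten or more bear that out. Taken as it is, this step's barrier at B3LYP-D3(BJ)/def2-SVP misses the one at ωB97M-V/def2-TZVP by 0.6 kcal/mol; the sum with the median, 50.6 kcal/mol, is 1.8 kcal/mol off, outside the allowance; here the barrier at B3LYP-D3(BJ)/def2-SVP taken as it is lies nearer than the sum. This step is one of the 388 steps counted.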